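`CN(C)C(=O)c1c[c:5]([O:2][CH2:4][CH:7]=[CH2:6])[cH:11][cH:1][cH:3]1`

Notes to self on this one. Reading the drawing: C5 is a ring carbon and carries O2, O2 is bonded to the methylene carbon C4, C4 to C7, and C7 is double-bonded to the terminal carbon C6. Next to C5 in the ring sits C11, which bears one hydrogen, with C1 and then C3 beyond it. The dimethylamide group stands on the ring carbon opposite C11, and one ring carbon separates it from C5.

The step as drawn: `CN(C)C(=O)c1c[c:5]([O:2][CH2:4][CH:7]=[CH2:6])[cH:11][cH:1][cH:3]1>>CN(C)C(=O)C1=C[C:5](=[O:2])[C@@H:11]([CH2:6][CH:7]=[CH2:4])[CH:1]=[CH:3]1`

C11-C6 forms and O2-C4 breaks. The step drawn here, read from left to right, is a Claisen-type [3,3]-sigmatropic rearrangement of an allyl vinyl or allyl aryl ether, sulfide or amine. C5-O2 rises to a double bond, C4-C7 rises to a double bond, and C7-C6 drops to a single bond. In the product C11 holds one hydrogen and the chain C6, C7, C4, and C5 is a ketone carbon in a ring of six carbons. The transition state in the calculation has six of the labelled atoms in a ring, in a boat shape.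

What should happen, from the structures alone? The forecaster pictured one cyclic transition state for this step, and it concluded that the path would run in one stage. The forecaster argued that the lone pairs on O2 should push O2-C4 apart and that the growing allyl fragment would help. It reasoned that forming C11-C6 would cost the benzene ring, so O2-C4 should change first. The forecaster expected a product high in energy, and it concluded that the transition state would be central. The forecaster reasoned that losing the benzene ring would already cost energy at the barrier, and it thought the boat shape would add to that cost. It inferred a figure for the barrier from these costs.

Now the path. What follows is electronic energy at B3LYP-D3(BJ)/def2-SVP in the gas phase, with each barrier counted from the minimum at the reactant end of the path, wherever nothing else is named. The bond orders are of Wiberg's kind, in the IAO basis. Looking at C11-C6 and O2-C4 on the climb, once 3% of the stretch of the path in which the bonds change lies behind, the electronic energy at B3LYP-D3(BJ)/def2-SVP in the gas phase has come to 15.3 kcal/mol above the minimum at the reactant end of the path; C11-C6 measures 2.70 Å (bond order 0.03), O2-C4 measures 1.53 Å (0.86).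

How many stages does the path have? The blind forecast that the path would run in one stage holds: the path runs in one stage.

Where does the transition state lie? The transition state is reached at 55% of the stretch of the path in which the bonds change. The blind forecast that the transition state would be central holds: the two forming and breaking bonds have made 55% of their change in bond order at the transition state, on average: by that measure (under 40% early, over 60% late) it is central; where it lies on the way, in per cent of the stretch, is another measure.

Do C11-C6 and O2-C4 change together or one after the other? O2-C4 is half changed at 36% of the stretch of the path in which the bonds change, and C11-C6 is half changed at 65% of that stretch. The blind forecast that O2-C4 would change before C11-C6 along the path holds: along the path O2-C4 changes before C11-C6.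

How high is the transition state? The calculation gives a barrier of 44.1 kcal/mol at ωB97M-V/def2-TZVP//B3LYP-D3(BJ)/def2-SVP in the gas phase, in electronic energy, above the minimum at the reactant end of the path, set beside a barrier of 37.0 kcal/mol at B3LYP-D3(BJ)/def2-SVP in the gas phase, in electronic energy, above the minimum at the reactant end of the path. The blind forecast of 38.0 kcal/mol for the barrier in electronic energy above the minimum at the reactant end of the path at B3LYP-D3(BJ)/def2-SVP in the gas phase proved 1.0 kcal/mol too high, which counts as a hit.

Back to C11-C6 and O2-C4 on the descent: once 98% of the stretch of the path in which the bonds change lies behind, the electronic energy at B3LYP-D3(BJ)/def2-SVP in the gas phase has come to 23.4 kcal/mol above the minimum at the reactant end of the path; C11-C6 measures 1.68 Å (bond order 0.86), O2-C4 measures 2.56 Å (0.03). From the point at 98% of that stretch the energy has 11.8 kcal/mol yet to fall to the minimum at the product end of the path. The step carries a reaction energy of 11.6 kcal/mol at B3LYP-D3(BJ)/def2-SVP in the gas phase, in electronic energy, between the minima at the two ends of the path.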